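Which bonds change in this step, what barrier does it have at each of two levels of calculation, and what allowance does a next step of the same class need?

In `O=C(c1ccccc1)[CH2:2][CH2:7][O:9][CH:1]=[O:5]>>[OH:5][CH:1]=[O:9].O=C(c1ccccc1)[CH:2]=[CH2:7]`, C2 is a methylene carbon bonded directly to a ketone carbon, and that ketone carbon also bears a phenyl ring. C7, the neighbouring methylene carbon, bears the ester oxygen O9, and O9 is bonded to C1, the formyl carbon, which carries one hydrogen and the doubly bonded oxygen O5. The step drawn here, read from left to right, is an ester pyrolysis (syn elimination of an acid from a carboxylic or carbonic ester).

The reactant is the formate ester of a hydroxy ketone, with the two carbons C2 and C7 between the ketone carbon and the ester oxygen. H2 is one of the two hydrogens on C2. The other one stays on C2, C7 keeps both of its hydrogens, and C1 keeps its own hydrogen. The phenyl ring and the ketone group stand outside the reacting atoms, and none of their bonds changes as drawn.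

Two bonds break: H2-C2 and C7-O9. One bond forms: H2-O5, which places the hydrogen from C2 on the formyl oxygen. C2-C7 rises to a double bond, O9-C1 rises to a double bond, and C1-O5 drops to a single bond. At the saddle point the reacting atoms H2, C2, C7, O9, C1 and O5 form a ring of six atoms, and the ketone carbonyl group is s-cis to the forming C2-C7 double bond.

One molecule gives two: formic acid, in which O5 is the hydroxyl oxygen and O9 the carbonyl oxygen, the reverse of their roles in the ester, and phenyl vinyl ketone, whose new carbon-carbon double bond stands next to the ketone carbon.

Gas phase, electronic energies, barriers from the reactant at its lowest located minimum; the geometries come from B3LYP-D3(BJ)/def2-SVP. Between B3LYP-D3(BJ)/def2-SVP and ωB97M-V/def2-TZVP this step's barrier moves by +3.9 kcal/mol: from 40.5 kcal/mol to 44.4 kcal/mol. For that change the class's median is +4.1 kcal/mol over 48 steps computed alike; eight of ten lie between +3.5 kcal/mol and +5.9 kcal/mol; this step lies inside that span. In eight of ten or more of these steps the class's median, added to the barrier at B3LYP-D3(BJ)/def2-SVP, gave the barrier at ωB97M-V/def2-TZVP to within 1.8 kcal/mol: on a next step of the class computed alike allow for that much. Tried on this step: 44.6 kcal/mol expected, 44.4 kcal/mol found at ωB97M-V/def2-TZVP: off by 0.2 kcal/mol, inside the allowance.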